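`N#C/[CH:6]=[CH:5]\[CH:2]=[CH2:3].O=C/[CH:4]=[CH:1]/Cl`

Let us start with the bonds. C3-C1 forms and C6-C4 forms; these are the two new bonds between the molecules. Inside the four-carbon chain, C3-C2 drops to a single bond, C5-C6 drops to a single bond, and C2-C5 between them rises to a double bond. In the other molecule, C1-C4 drops to a single bond.

We draw the diene `C=C/C=C\C#N` on the left, with labels `N#C/[CH:6]=[CH:5]\[CH:2]=[CH2:3]`. C6 bears the cyano group and C3 is the methylene end. On the right stands `O=C/C=C/Cl`, with labels `O=C/[CH:4]=[CH:1]/Cl`. There C1 bears the chlorine and C4 bears the aldehyde group. So the methylene end meets the chlorine-bearing carbon, and the cyano-bearing carbon meets the aldehyde-bearing carbon. The product `N#C[C@@H]1C=CC[C@H](Cl)[C@H]1C=O` is a cyclohexene in which cyano, aldehyde and chlorine sit on three neighbouring ring carbons.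

At the saddle point the reacting atoms form a ring of six atoms; the diene is s-cis and the approach is endo. The geometry of this saddle point, and those of the minima on both sides, were optimised at B3LYP-D3(BJ)/def2-SVP.

How high is the barrier, and what does the step give back? We fix our convention here: energies are given in electronic energy at B3LYP-D3(BJ)/def2-SVP in the gas phase, unless something else is named, and a barrier is counted from the separated molecules. For the climb we write down a barrier of 14.3 kcal/mol in electronic energy above the separated molecules at B3LYP-D3(BJ)/def2-SVP in the gas phase. Across the whole step the calculation finds a reaction energy of -38.3 kcal/mol in electronic energy between the separate, relaxed molecules of the two sides at B3LYP-D3(BJ)/def2-SVP in the gas phase.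

What do the other levels say on these same geometries? We take them one name at a time. The next line on the board is a barrier of 17.0 kcal/mol in electronic energy above the separated molecules at M06-2X/6-31G(d)//B3LYP-D3(BJ)/def2-SVP in the gas phase. Set against the geometry's own level, going from B3LYP-D3(BJ)/def2-SVP to M06-2X/6-31G(d)//B3LYP-D3(BJ)/def2-SVP, in electronic energy in the gas phase, raises the barrier, counted from the separated molecules, by 2.7 kcal/mol. For the step as a whole this level has a reaction energy of -45.4 kcal/mol in electronic energy between the separate, relaxed molecules of the two sides at M06-2X/6-31G(d)//B3LYP-D3(BJ)/def2-SVP in the gas phase.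

Then come the two levels with the triple-zeta basis. We note a barrier of 21.9 kcal/mol in electronic energy above the separated molecules at ωB97M-V/def2-TZVP//B3LYP-D3(BJ)/def2-SVP in the gas phase. As for the shift, going from B3LYP-D3(BJ)/def2-SVP to ωB97M-V/def2-TZVP//B3LYP-D3(BJ)/def2-SVP, in electronic energy in the gas phase, raises the barrier, counted from the separated molecules, by 7.6 kcal/mol. Beside it stands a reaction energy of -41.7 kcal/mol in electronic energy between the separate, relaxed molecules of the two sides at ωB97M-V/def2-TZVP//B3LYP-D3(BJ)/def2-SVP in the gas phase.

Our final single point yields a barrier of 23.5 kcal/mol in electronic energy above the separated molecules at ωB97X-D/def2-TZVP//B3LYP-D3(BJ)/def2-SVP in the gas phase. Here going from B3LYP-D3(BJ)/def2-SVP to ωB97X-D/def2-TZVP//B3LYP-D3(BJ)/def2-SVP, in electronic energy in the gas phase, raises the barrier, counted from the separated molecules, by 9.2 kcal/mol. The line closes with a reaction energy of -38.9 kcal/mol in electronic energy between the separate, relaxed molecules of the two sides at ωB97X-D/def2-TZVP//B3LYP-D3(BJ)/def2-SVP in the gas phase.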